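The forecaster could see the drawn structures, the bonds that change, the level and the medium. It could see no energy, no distance and no bond order. The reactant is `C/[C:1]([C:4]#N)=[C:8](\N)[N:7](C)N`, and it falls apart into `CN(N)C#N` and `CC#CN`.

What must happen can be read from the drawing. C1 carries a methyl group and the cyano group, whose carbon is C4. C8 carries an amino group and N7, and N7 in turn carries a methyl group and an amino group. N7-C4 forms, C1-C4 breaks and N7-C8 breaks. The reacting atoms C1, C4, N7 and C8 make up a ring of four atoms at the transition state.

How high would the barrier be? The forecaster reasoned that the cyano carbon could bridge C1 and N7 as it migrates. It thought that the amino group on N7 should make that nitrogen more nucleophilic toward C4. The forecaster argued that a rearrangement through four centres should be costly all the same, and that giving up the conjugated reactant for an alkyne would add to the cost. It therefore expected a high barrier.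

Where on the path would the saddle point lie? The forecaster assumed that the products would be less stable than the reactant. It concluded that the transition state should look like the products, and that it would be late. C1-C4 was expected to be well stretched, and N7-C8 was expected to be considerably lengthened as well.

Now the geometry of the optimised structures, beginning with the bond to the cyano carbon. The reactant has a C1-C4 distance of 1.42 Å at the reactant end of the path, and the saddle point has a C1-C4 distance of 1.57 Å at the transition state. The forecast of 2.05 Å for C1-C4 came out 0.48 Å too long.

Next the bond between N7 and C8. The calculation finds an N7-C8 distance of 1.38 Å at the reactant end of the path and an N7-C8 distance of 2.26 Å at the transition state. For this distance, the forecast of 1.85 Å for N7-C8 came out 0.41 Å too short.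

The new bond comes out with an N7-C4 distance of 1.51 Å and with an N7-C4 distance of 1.34 Å at the product end of the path.

How far has each bond come? A word on terms: by bond order is meant the Wiberg bond order in the IAO basis, by charge the IAO charge, at B3LYP-D3(BJ)/def2-SVP. N7-C4 has covered 70% of the way to its product bond order at the transition state. C1-C4 has covered 29% of the way to its product bond order, and N7-C8 has covered 78% of the way to its product bond order. The bond order of N7-C8 at the transition state, 0.26, is smaller than that of C1-C4, 0.82. The bond between C8 and C1 shows a bond order of 1.91 for C8-C1 at the transition state. On average the three forming and breaking bonds stand at 59% of their change in bond order, and the structure has a synchronicity of 0.74 at the transition state. On the place of the saddle point along the path, the blind forecast that the transition state would be late does not hold: the saddle point is central.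

There remains the energy. The convention is this: barriers are counted from the minimum at the reactant end of the path; unless something else is named they are given in electronic energy, in the gas phase, at ωB97M-V/def2-TZVP//B3LYP-D3(BJ)/def2-SVP. The two fragments are reached with a 50.4 kcal/mol reaction energy in electronic energy between the minima at the two ends of the path at ωB97M-V/def2-TZVP//B3LYP-D3(BJ)/def2-SVP in the gas phase. The other two functionals give an 86.3 kcal/mol barrier in electronic energy above the minimum at the reactant end of the path at B3LYP-D3(BJ)/def2-SVP in the gas phase and a 90.8 kcal/mol barrier in electronic energy above the minimum at the reactant end of the path at M06-2X/def2-TZVP//B3LYP-D3(BJ)/def2-SVP in the gas phase. The climb to the saddle point comes out as an 89.0 kcal/mol barrier in electronic energy above the minimum at the reactant end of the path at ωB97M-V/def2-TZVP//B3LYP-D3(BJ)/def2-SVP in the gas phase. The blind forecast of 55.0 kcal/mol for the barrier in electronic energy above the minimum at the reactant end of the path at ωB97M-V/def2-TZVP//B3LYP-D3(BJ)/def2-SVP in the gas phase came out 34.0 kcal/mol too low.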